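`C[C:3](=[CH2:5])[C:7](C)=[O:1].C1[CH:2]=[CH:4]1>>C[C:3]1=[C:7](C)[O:1][C@@H:4]2C[C@@H:2]2[CH2:5]1`

`C[C:3](=[CH2:5])[CH:7]=[O:1].C1[CH:2]=[CH:4]1>>C[C:3]1=[CH:7][O:1][C@@H:4]2C[C@@H:2]2[CH2:5]1`

Taken from left to right as drawn, each of the two reactions is a hetero-Diels-Alder reaction of a heterodiene with an alkene.

The group on C3 is an acetyl group in the acetyl member and a formyl group in the formyl member: C7 bears a methyl group in the one and a hydrogen atom in the other. The left-hand side of each reaction holds two molecules: the heterodiene, in which O1 is double-bonded to C7 and C3 to C5, and the alkene, a three-membered ring with C2-C4 as its double bond. The right-hand side holds one bicyclic molecule, in which a six-membered ring of O1, C7, C3, C5, C2 and C4 shares C2-C4 with a three-membered ring. Two bonds form, C5-C2 and O1-C4. The three double bonds of the left-hand side are gone: C5-C3, C7-O1 and C2-C4 each drop to a single bond, and C3-C7 rises to a double bond. On both sides the methyl group of the acetyl member and the hydrogen atom of the formyl member stand on C7, an atom whose bonds change, next to O1 and C3.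

A difference of 1.0 kcal/mol or less is too close to call; above that, the lower reaction energy is the more negative or less positive one; a reaction energy is, for both members, the difference between the separate, relaxed molecules of the two sides, left-hand side subtracted from right-hand side; neither kind of energy has structures of its own: structures and harmonic frequencies are those of B3LYP-D3(BJ)/def2-SVP; only the kind of energy changes; level and medium stay B3LYP-D3(BJ)/def2-SVP and the gas phase; the conditions behind a free energy are an ideal gas at 1 atm for each molecule, and 298.15 K; two molecules end as one in both reactions: translation and rotation are given up for vibration, a loss of entropy that the free energy counts and the electronic energy does not. For the reaction energy in electronic energy the calculation returns -53.2 kcal/mol for the acetyl member and -54.9 kcal/mol for the formyl member: the formyl member is lower in reaction energy by 1.7 kcal/mol. The reaction energies in free energy are -34.6 kcal/mol (the acetyl member) and -35.8 kcal/mol (the formyl member); the two differ by 1.2 kcal/mol, with the formyl member the lower. On paper, the formyl member's reaction forwards and the acetyl member's backwards add up to an exchange, whose energy is the formyl member's reaction energy less the acetyl member's. As the kind of energy changes, the acetyl member's reaction energy shifts by +18.6 kcal/mol, the formyl member's by +19.1 kcal/mol; with its sign, the difference is -1.7 kcal/mol before and -1.2 kcal/mol after the change, 0.5 kcal/mol apart. For this class the count runs over 112 pairs, which draw on 141 reactions: the median sizes are 19.0 kcal/mol for the shift of a reaction energy and 0.2 kcal/mol for the change of a difference; in eight pairs out of ten the change stays at 0.4 kcal/mol or less; for the 76 pairs that can be ranked in electronic energy, the ranking in free energy is the same in 69, reversed in none and too close to call in 7; this pair was itself counted for the class. Looking ahead to the next pair of this class, take the difference in free energy to be its value in electronic energy: within 0.4 kcal/mol of that value eight times out of ten; the ranking is kept in 69 of 76 ranked pairs; one reaction energy alone shifts by 19.0 kcal/mol in the median, at least double the 0.2 kcal/mol of a difference; the accuracy of the harmonic treatment is not what these counts test. The rule, applied to this pair, misses by 0.5 kcal/mol, outside the 0.4 kcal/mol allowed; and the formyl member keeps the lower reaction energy from electronic energy to free energy.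

How often such an estimate holds was counted on some computed cases of the class; for further cases it may hold less often.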